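`CC[N:3](/[CH:2]=[N:4]/C(OC)OC)[C:1](C)=O`

A: In the reactant N3 carries an ethyl group and an acetyl group whose carbonyl carbon is C1, C2 bears one hydrogen and links N3 to N4, and N4 carries a dimethoxymethyl group. As drawn, the reaction is `CC[N:3](/[CH:2]=[N:4]/C(OC)OC)[C:1](C)=O>>CC/[N:3]=[CH:2]/[N:4](C(OC)OC)[C:1](C)=O`.

B: Which bonds change?

A: C1-N4 forms and C1-N3 breaks. N3-C2 rises to a double bond, and C2-N4 drops to a single bond. The acetyl group moves from N3 to N4, and the ethyl and dimethoxymethyl groups stay on their nitrogens. As drawn, from left to right, this step is a 1,3-shift of an acyl group between the two nitrogens of an amidine.

B: What would one expect from the structures alone?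

A: The forecaster pictured a cyclic arrangement of C1, N3, C2 and N4 at the saddle point. It reasoned that this arrangement would be costly to reach. The acetyl group should also lose part of its amide conjugation between the two nitrogens. The forecaster reasoned that the amidine would help somewhat, because the lone pair on N4 should already be aligned toward C1.

B: And the energy of the product?

A: The forecaster argued that the two oxygens of the dimethoxymethyl group would reduce the donating power of N4. It expected weaker amide conjugation in the product than in the reactant. It thought that the imine nitrogen would suit that group better in the reactant. The shift should therefore be mildly uphill.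

B: How high is the barrier, and counted from where?

A: Unless the sentence names something else, read every energy as electronic energy at ωB97M-V/def2-TZVP on geometries from B3LYP-D3(BJ)/def2-SVP in the gas phase and every barrier as measured from the reactant at its lowest located minimum. The calculation arrives at a barrier that comes to 41.0 kcal/mol above the reactant at its lowest located minimum, in electronic energy at ωB97M-V/def2-TZVP//B3LYP-D3(BJ)/def2-SVP in the gas phase. The blind forecast of 31.0 kcal/mol for the barrier in electronic energy above the reactant at its lowest located minimum at ωB97M-V/def2-TZVP//B3LYP-D3(BJ)/def2-SVP in the gas phase lies 10.0 kcal/mol under the calculated value.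

B: Does the path start at that same zero?

A: The path starts from a minimum of its own, and from it the saddle point has a barrier that comes to 37.8 kcal/mol above the minimum at the reactant end of the path, in electronic energy at ωB97M-V/def2-TZVP//B3LYP-D3(BJ)/def2-SVP in the gas phase.

B: And other levels on these geometries?

A: With the saddle point and the minima on both sides kept as optimised at B3LYP-D3(BJ)/def2-SVP, the barrier in electronic energy above the reactant at its lowest located minimum in the gas phase comes to 39.4 kcal/mol at B3LYP-D3(BJ)/def2-SVP, 40.4 kcal/mol at B3LYP/6-31G(d), 42.4 kcal/mol at M06-2X/6-31G(d) and 41.0 kcal/mol at ωB97M-V/def2-TZVP.

B: Measured against the level of the geometries themselves?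

A: With B3LYP-D3(BJ)/def2-SVP as the reference, M06-2X/6-31G(d)//B3LYP-D3(BJ)/def2-SVP gives a barrier, counted from the reactant at its lowest located minimum, that is 3.0 kcal/mol higher, in electronic energy in the gas phase.

B: And with a solvent model added?

A: Two stand in the calculation. Going from the gas phase to the SMD (solvation model based on density) continuum model of acetonitrile at B3LYP-D3(BJ)/def2-SVP, in electronic energy, lowers the barrier, counted from the reactant at its lowest located minimum, by 1.3 kcal/mol. With the second, going from the gas phase to a conductor-like polarizable continuum model of toluene at B3LYP-D3(BJ)/def2-SVP, in electronic energy, moves the barrier, counted from the reactant at its lowest located minimum, by 0.5 kcal/mol: the two values count as about the same.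

B: Where does the step lead?

A: The step carries a 2.9 kcal/mol reaction energy between the reactant and the product, each at its lowest located minimum, in electronic energy at ωB97M-V/def2-TZVP//B3LYP-D3(BJ)/def2-SVP in the gas phase. The blind forecast of 3.0 kcal/mol for the reaction energy in electronic energy between the reactant and the product, each at its lowest located minimum at ωB97M-V/def2-TZVP//B3LYP-D3(BJ)/def2-SVP in the gas phase lies 0.1 kcal/mol over the calculated value and counts as a hit. The path shows an 8.3 kcal/mol reaction energy between the minima at the two ends of the path, in electronic energy at ωB97M-V/def2-TZVP//B3LYP-D3(BJ)/def2-SVP in the gas phase. Its minima carry an 8.0 kcal/mol reaction energy between the minima at the two ends of the path, in electronic energy at B3LYP-D3(BJ)/def2-SVP in the gas phase.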